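A: The step as drawn: `C(c1c(cc(c(Cl)c1)N)OC)(=O)N[C@@H]1CCN2[C@H](C)[CH2:2]C[C@@H]2C1.[N:9]1([O:3])C(=O)c2c(C1=O)cccc2>>Nc1cc(c(C(N[C@H]2C[C@H]3C[CH:2][C@@H](C)N3CC2)=O)cc1Cl)OC.O=C1c2ccccc2C(=O)[N:9]1[OH:3]`.

The forecaster thought first of O3 as an electrophilic oxygen-centred radical.

B: What kind of step are we looking at?

A: This is a hydrogen atom transfer to the phthalimide N-oxyl radical.

B: What did the forecaster have to go on?

A: The forecaster was shown the drawings, the bonds that change, the method and what was asked, and no number.

B: What did it make of C2?

A: The forecaster reasoned that C2 lay beta to the ring nitrogen. It reasoned that the radical at C2 would get no direct stabilisation from the nitrogen lone pair. It judged that radical to be an ordinary secondary alkyl radical.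

B: And the energy of the step?

A: The forecaster argued that the new oxygen-hydrogen bond was weaker than a secondary carbon-hydrogen bond. It concluded that the step should be endothermic. The loss of zero-point energy in the stretching mode should lower the barrier, and a small entropy penalty should offset part of that. The forecaster guessed a single figure for the free energy barrier.

B: What about the geometry at the saddle point?

A: The forecaster reasoned that an uphill step should have a somewhat late transition state. It expected H2 to be past the midpoint of its transfer, with C2-H2 considerably stretched and H2-O3 fairly short.

B: Then on to the calculation. On what footing do its energies stand?

A: The measure is gas-phase free energy (Grimme's treatment of low modes, 1 atm and 298 K), from the partners' complex. The neural network potential OrbMol v2 supplied energies and coordinates. The potential approximates ωB97M-V/def2-TZVPD. Each electronic energy carries a correction from a small network taught on related steps at the potential's target DFT level.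

B: What does the whole step cost?

A: The calculation returns a reaction energy that comes to 14.0 kcal/mol from the first minimum to the last, with the products together as one complex.

B: How high is the barrier for moving H2 onto O3?

A: This transfer carries an activation barrier of 21.4 kcal/mol. The blind guess of 17.0 kcal/mol for the barrier proved 4.4 kcal/mol too low. The start is one located arrangement of the partners, in one conformer, which need not be the lowest.

B: What does N9-O3 look like across the three structures?

A: Computed geometries give N9-O3 at 1.25 Å in the path's first minimum, N9-O3 measuring 1.32 Å at the saddle point and N9-O3 measuring 1.36 Å in the path's last minimum.

B: Now the bond that breaks.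

A: The optimised structures show C2-H2 at 1.09 Å at the path's start, and then C2-H2 measuring 1.31 Å in the transition structure. The guess of 1.33 Å for C2-H2 proved 0.02 Å too long.

B: And the bond that forms?

A: The calculation places H2-O3 measuring 0.98 Å in the path's last minimum, next to H2-O3 measuring 1.23 Å at the saddle. The forecast of 1.21 Å for H2-O3 came out 0.02 Å too short. The thermal terms stem from the uncorrected potential.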